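Start with what sits where on the two molecules. In `CC(C)/[CH:9]=[S+:1]/[O-:4]` the carbon C9 carries an isopropyl group and one hydrogen, and it is double-bonded to S1, which also holds the oxygen O4. In `C[C:2](C)=[CH:5]C(F)F` the double bond joins C2, which carries two methyl groups, to C5, which carries one hydrogen and a difluoromethyl group.

The step as drawn is `CC(C)/[CH:9]=[S+:1]/[O-:4].C[C:2](C)=[CH:5]C(F)F>>CC(C)[C@@H:9]1[S:1][O:4][C@H:5](C(F)F)[C:2]1(C)C`.

The step drawn here, read from left to right, is a 1,3-dipolar cycloaddition of a sulfine (a thiocarbonyl oxide) to an alkene.

Two new bonds form: C9-C2 and O4-C5. C9-S1 drops to a single bond, and so does C2-C5. The product is a five-membered ring that runs through C9, S1, O4, C5 and C2. The isopropyl group stays on C9, the two methyl groups stay on C2 and the difluoromethyl group stays on C5. At the saddle point the reacting atoms form a ring of five atoms, and the arrangement is endo.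

That saddle point and the minima on both sides were optimised at B3LYP-D3(BJ)/def2-SVP in the gas phase. Every other level here is a single point on those geometries. When I read a barrier, the first thing I ask is which level it belongs to. How far does the number for this one saddle point differ from level to level? And how much energy separates the two starting molecules from the ring at each level?

What follows is electronic energy at B3LYP-D3(BJ)/def2-SVP in the gas phase wherever nothing else is named, with each barrier counted from the separated molecules.

Start with the dispersion term: at B3LYP-D3(BJ)/def2-SVP, in electronic energy, the D3(BJ) dispersion term lowers the barrier, counted from the separated molecules, by 12.4 kcal/mol. Turning to the other two single points, going from B3LYP-D3(BJ)/def2-SVP to M06-2X/6-311+G(d,p)//B3LYP-D3(BJ)/def2-SVP, in electronic energy in the gas phase, raises the barrier, counted from the separated molecules, by 5.3 kcal/mol. Last in line, going from B3LYP-D3(BJ)/def2-SVP to ωB97X-D/6-311+G(d,p)//B3LYP-D3(BJ)/def2-SVP, in electronic energy in the gas phase, raises the barrier, counted from the separated molecules, by 9.3 kcal/mol.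

How high is the barrier itself at each of these levels? The barrier in electronic energy above the separated molecules in the gas phase, always with the saddle point and the minima on both sides as optimised at B3LYP-D3(BJ)/def2-SVP, comes to 8.9 kcal/mol at B3LYP-D3(BJ)/def2-SVP, 21.2 kcal/mol at B3LYP/def2-SVP, 14.2 kcal/mol at M06-2X/6-311+G(d,p) and 18.1 kcal/mol at ωB97X-D/6-311+G(d,p).

Now the far end of the step, where the finished ring is set against the two starting molecules. For this comparison the calculation has a -41.4 kcal/mol reaction energy in electronic energy between the separate, relaxed molecules of the two sides at B3LYP-D3(BJ)/def2-SVP in the gas phase. Next to it comes a -29.7 kcal/mol reaction energy in electronic energy between the separate, relaxed molecules of the two sides at B3LYP/def2-SVP//B3LYP-D3(BJ)/def2-SVP in the gas phase. Then there is a -45.1 kcal/mol reaction energy in electronic energy between the separate, relaxed molecules of the two sides at M06-2X/6-311+G(d,p)//B3LYP-D3(BJ)/def2-SVP in the gas phase. The last of the four is a -39.7 kcal/mol reaction energy in electronic energy between the separate, relaxed molecules of the two sides at ωB97X-D/6-311+G(d,p)//B3LYP-D3(BJ)/def2-SVP in the gas phase. Outside that comparison, ωB97M-V/def2-TZVP, which benchmarks usually find more accurate, gives this step a barrier of 21.7 kcal/mol and a reaction energy of -33.1 kcal/mol on the same geometries.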